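`O=c1o[cH:2][cH:5][cH:3][cH:1]1.C1CC1[CH:4]=[CH2:9]>>O=C1O[C@H:2]2[CH:5]=[CH:3][C@@H:1]1[CH2:9][C@H:4]2C1CC1`

`O=c1o[cH:2][cH:5][cH:3][cH:1]1.COC(OC)[CH:4]=[CH2:9]>>COC(OC)[C@H:4]1[C@H:2]2OC(=O)[C@H:1]([CH:3]=[CH:5]2)[CH2:9]1`

Each of the two reactions drawn here, read from left to right, is a Diels-Alder reaction of a 2-pyrone with an alkene.

Same in both: the diene partner, the pyrone. It is a six-membered ring of five carbons and one oxygen, with a carbonyl on a carbon next to that oxygen. Going round by labels, the ring oxygen is bonded to C2, then come C5, C3 and C1, and C1 closes back onto the carbonyl carbon. So C1 and C2 are the diene ends. Also the same: the alkene end C9, a bare methylene, and its partner C4, which carries one hydrogen and the varied group.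

For both the cyclopropyl member and the dimethoxymethyl member, two bonds form, C1-C9 and C2-C4, and no bond breaks as drawn. In the same step C3-C5 rises to a double bond, while C1-C3, C5-C2 and C9-C4 each drop to a single bond.

The one change is the group on C4, an atom that gains a bond. The cyclopropyl member has a three-membered carbon ring there, joined through one ring carbon. The dimethoxymethyl member has a single carbon there, bearing one hydrogen and two methoxy groups.

Each product is a bridged bicyclic lactone with C1 and C2 as bridgeheads. Three two-atom bridges link them: the ester carbon and oxygen, C3-C5 as the double bond, and C9-C4 carrying the group.

No structure is optimised anew for the other kind of energy: geometries and harmonic frequencies are those of B3LYP-D3(BJ)/def2-SVP; all barriers here come from one level, B3LYP-D3(BJ)/def2-SVP, in the gas phase; for either member a barrier is the height above the separated molecules; which barrier is the lower is said only for gaps over 1.0 kcal/mol; a zero-point-corrected energy holds the electronic energy and the zero-point energy of the harmonic vibrations.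

The barriers in electronic energy are 17.6 kcal/mol for the cyclopropyl member and 12.9 kcal/mol for the dimethoxymethyl member; the gap is 4.7 kcal/mol, and the lower barrier is the dimethoxymethyl member's.

The cyclopropyl member comes to a barrier of 19.1 kcal/mol in the zero-point-corrected energy, the dimethoxymethyl member to one of 14.5 kcal/mol: the two lie 4.6 kcal/mol apart, and the dimethoxymethyl member has the lower barrier.

From electronic energy to the zero-point-corrected energy the cyclopropyl member's barrier moves by +1.5 kcal/mol and the dimethoxymethyl member's by +1.6 kcal/mol; the gap, the dimethoxymethyl member's barrier less the cyclopropyl member's, goes from -4.7 kcal/mol to -4.6 kcal/mol: a move of 0.1 kcal/mol.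

With 178 pairs of 125 reactions of this class counted, a barrier's move has a median size of 1.5 kcal/mol, a gap's move one of 0.1 kcal/mol, and eight of ten gaps move by no more than 0.2 kcal/mol; counted over the 128 pairs whose gap is called in electronic energy: the same order in the zero-point-corrected energy in 126, the other order in none, too close to call in 2; this pair is one of those counted.

For a further pair of this class, carry the gap over from electronic energy to the zero-point-corrected energy unchanged and allow 0.2 kcal/mol, which covers eight cases of ten; a single barrier is another matter: its median move, 1.5 kcal/mol, is at least twice the gap's, 0.1 kcal/mol; what is counted is how the change of the kind of energy carries through a pair, not the error of the harmonic treatment.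

This pair's gap moves by 0.1 kcal/mol, within the 0.2 kcal/mol that eight of ten keep; the dimethoxymethyl member has the lower barrier in electronic energy and in the zero-point-corrected energy alike: the order holds.

How often such an estimate holds was counted on some computed cases of the class; for further cases it may hold less often.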